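The methylthio member: `C/[N:1]=[N+:2](\C)[N-:7]C(=O)CC#N.CS[C:5]#[CH:8]>>CS[C:5]1=[CH:8][N:7](C(=O)CC#N)[N:2](C)[N:1]1C`. The methyl member: `C/[N:1]=[N+:2](\C)[N-:7]C(=O)CC#N.C[C:5]#[CH:8]>>C[N:1]1[N:2](C)[N:7](C(=O)CC#N)[CH:8]=[C:5]1C`.

Taken from left to right as drawn, the one reaction is a 1,3-dipolar cycloaddition of an azimine to an alkyne and so is the other.

One change separates the two: the group on C5 of the alkyne, a methylthio group in the methylthio member and a methyl group in the methyl member. The left-hand side of each member holds two molecules. One is the azimine, a chain of three nitrogens, N1, N2 and N7, with a double bond between N1 and N2, a positive formal charge on N2 and a negative one on N7. N1 and N2 each carry a methyl group, and N7 carries a cyanoacetyl group. The other molecule is the terminal alkyne, with a triple bond between C5 and C8 and a hydrogen on C8. The right-hand side of each member holds one molecule, with a five-membered ring of C5, C8, N7, N2 and N1. In both members, N1-C5 forms and N7-C8 forms, and no bond is gone outright. N1-N2 drops to a single bond, C5-C8 goes from triple to double, and the formal charges on N2 and N7 are gone. The changed group sits directly on C5, an atom whose bonds change, on both sides: on the left it is attached to the alkyne carbon, and on the right to the ring carbon joined to N1.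

Lower means more negative or less positive, and a lower member is named only where the two differ by more than 1.0 kcal/mol; the level B3LYP-D3(BJ)/def2-SVP and electronic energy are common to the four reaction energies; reactants and products keep their gas-phase structures, and the solvent model is applied to these in a single-point calculation; both reaction energies are defined alike: the difference between the separate, relaxed molecules of the two sides, with the left-hand side subtracted.

The methylthio member's reaction energy in the gas phase amounts to -64.7 kcal/mol, the methyl member's to -62.0 kcal/mol; the difference comes to 2.7 kcal/mol, and the lower value belongs to the methylthio member.

The reaction energies in a conductor-like polarizable continuum model of acetonitrile are -58.5 kcal/mol (the methylthio member) and -57.0 kcal/mol (the methyl member); the methylthio member's reaction energy is the lower of the two, by 1.5 kcal/mol.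

Run the methyl member's reaction forwards and the methylthio member's backwards, on paper: the energy of that exchange is the methyl member's reaction energy less the methylthio member's.

The methylthio member's reaction energy shifts by +6.2 kcal/mol between the gas phase and the conductor-like model of acetonitrile; the methyl member's shifts by +5.0 kcal/mol; that takes the difference from +2.7 kcal/mol to +1.5 kcal/mol: a change of 1.2 kcal/mol.

The count for this class covers 570 pairs built from 377 reactions: a pair's difference changes by a median of 1.4 kcal/mol, against 6.7 kcal/mol for a reaction energy alone, both as sizes; in eight pairs out of ten the change is 3.1 kcal/mol or less; a lower member can be named in the gas phase in 447 pairs: in the conductor-like model of acetonitrile the same member is lower in 399, the other in 4, and the call is too close in 44; that count includes this pair.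

Looking ahead to the next pair of this class, take the difference in the conductor-like model of acetonitrile to be its value in the gas phase: within 3.1 kcal/mol of that value eight times out of ten; the lower member stays the lower in 399 of 447 pairs that can be ranked; one reaction energy alone shifts by 6.7 kcal/mol in the median, at least double the 1.4 kcal/mol of a difference; the counts compare one setting with the other and give no verdict on the continuum model.

This pair: a change of 1.2 kcal/mol in the difference, within the 3.1 kcal/mol that covers eight pairs in ten; the methylthio member stays the lower member, in the gas phase and in the conductor-like model of acetonitrile.

How often such an estimate holds was counted on some computed cases of the class; for further cases it may hold less often.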